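`Br[c:2]1o[cH:5][cH:1][cH:6]1.N#C/[CH:8]=[CH:3]\C#N`

Notes to self on what "the barrier" means for this cycloaddition. The ring in which the bonds change has six atoms at the transition state: C2, C6, C1, C5 from the furan and C3, C8 from the alkene. The calculation has the endo approach. The two reactants are `Brc1ccco1` and `N#C/C=C\C#N`, and the whole step with labels is `Br[c:2]1o[cH:5][cH:1][cH:6]1.N#C/[CH:8]=[CH:3]\C#N>>N#C[C@H:8]1[C@:2]2(Br)O[C@@H:5]([CH:1]=[CH:6]2)[C@H:3]1C#N`.

Reading the drawn structures: C2 carries the bromine and sits next to the ring oxygen, C5 is the other carbon next to that oxygen. C8 and C3 each carry a cyano group. C2-C8 forms and C5-C3 forms, two new bonds. C2-C6 drops to a single bond, and C1-C5 drops to a single bond. C6-C1 rises to a double bond. C8-C3 drops to a single bond. The product `N#C[C@@H:3]1[C@@H:5]2[CH:1]=[CH:6][C@@:2](Br)(O2)[C@@H:8]1C#N` keeps the oxygen as a bridge between C2 and C5.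

One saddle point, then. How high does it lie? Counted from where? And what does each level make of the same geometries?

Convention for these notes: the level is ωB97M-V/def2-TZVP//B3LYP-D3(BJ)/def2-SVP in the gas phase and the energies are given in electronic energy, unless something else is named; a barrier is counted from the separated molecules.

With that zero, the saddle point comes out with a barrier of 14.8 kcal/mol in electronic energy above the separated molecules at ωB97M-V/def2-TZVP//B3LYP-D3(BJ)/def2-SVP in the gas phase.

Now the starting point of the count. The two partners form a complex on the way in, and that complex is a zero of its own. Counting from it, I get a barrier of 21.3 kcal/mol in electronic energy above the complex of the two partners at ωB97M-V/def2-TZVP//B3LYP-D3(BJ)/def2-SVP in the gas phase. Same saddle point, other zero, so I must always note which one a quoted value uses.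

Next the level of theory, geometries kept fixed. Side by side, the barrier in electronic energy above the separated molecules in the gas phase, always with the saddle point and the minima on both sides as optimised at B3LYP-D3(BJ)/def2-SVP, comes to 12.9 kcal/mol at B3LYP-D3(BJ)/def2-SVP, 11.9 kcal/mol at B3LYP-D3(BJ)/6-31G(d), 14.5 kcal/mol at ωB97X-D/def2-SVP, 17.9 kcal/mol at ωB97X-D/def2-TZVP and 14.8 kcal/mol at ωB97M-V/def2-TZVP.

Now the shifts, one at a time. Going from B3LYP-D3(BJ)/def2-SVP to B3LYP-D3(BJ)/6-31G(d)//B3LYP-D3(BJ)/def2-SVP, in electronic energy in the gas phase, moves the barrier, counted from the separated molecules, by 1.0 kcal/mol, which counts as about the same. In the calculation, going from B3LYP-D3(BJ)/def2-SVP to ωB97X-D/def2-SVP//B3LYP-D3(BJ)/def2-SVP, in electronic energy in the gas phase, raises the barrier, counted from the separated molecules, by 1.6 kcal/mol. Then going from B3LYP-D3(BJ)/def2-SVP to ωB97X-D/def2-TZVP//B3LYP-D3(BJ)/def2-SVP, in electronic energy in the gas phase, raises the barrier, counted from the separated molecules, by 5.1 kcal/mol.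

Back to the two zeros once again: counted from the complex of the two partners the barrier in electronic energy at B3LYP-D3(BJ)/def2-SVP in the gas phase is 8.3 kcal/mol higher than counted from the separated molecules. Keep basis-set superposition in mind: with a double-zeta basis, partners that sit close use each other's basis functions, so the complex and the saddle point both come out a few kcal/mol too low relative to the separated molecules.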